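I start with the drawing: `C=C/[CH:6]=[N+:7](/C)[CH2-:5].FC(F)(F)[C:3]#[CH:4]>>C=C[C@H:6]1[N:7](C)[CH2:5][C:3](C(F)(F)F)=[CH:4]1`. One partner is `C=C/[CH:6]=[N+:7](\[CH2-:5])C`. It has a vinyl group on C6 and a methylene end at C5, and N7 sits between those two carbons. The other partner is the alkyne `[CH:4]#[C:3]C(F)(F)F`, with the trifluoromethyl group on C3. C4, the other end of the triple bond, carries only hydrogen. The second member swaps that group for a methoxy group on the same carbon: `[CH:4]#[C:3]OC`. Nothing else differs. So the change sits directly on a reacting atom. Two bonds form, C6-C4 and C5-C3. C6-N7 drops to a single bond, and C3-C4 drops from a triple to a double bond. The product `C=C[C@@H]1C=C(C(F)(F)F)CN1C` is a five-membered ring.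

What would one foresee from these structures? The forecaster reasoned that a filled orbital of the partner with N7 would feed the empty orbital of the alkyne. The forecaster argued that the trifluoromethyl group would pull on the triple bond and lower that empty orbital. The methoxy group should push its lone pair into the triple bond and raise the orbitals of the alkyne. The forecaster expected the trifluoromethyl member to have the lower barrier, and it guessed the size of the gap as well.

Unless the sentence names something else, read every energy as electronic energy at ωB97M-V/def2-TZVP on geometries from B3LYP-D3(BJ)/def2-SVP in the gas phase and every barrier as measured from the separated molecules. The blind forecast that the trifluoromethyl member would have the lower barrier holds: the barrier in electronic energy above the separated molecules at ωB97M-V/def2-TZVP//B3LYP-D3(BJ)/def2-SVP in the gas phase for the trifluoromethyl member, -5.6 kcal/mol, is lower than that for the methoxy member, 0.7 kcal/mol. On the size of the gap, the blind forecast of 4.0 kcal/mol for the gap by which the trifluoromethyl member would lie below the other, both barriers taken in electronic energy above the separated molecules at ωB97M-V/def2-TZVP//B3LYP-D3(BJ)/def2-SVP in the gas phase, came out 2.3 kcal/mol too small. I fix the difference now: the barrier in electronic energy above the separated molecules at ωB97M-V/def2-TZVP//B3LYP-D3(BJ)/def2-SVP in the gas phase of the trifluoromethyl member lies 6.3 kcal/mol below that of the methoxy member.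

I go to the two transition states. The changed group stands on C3. The bond to ask about next is C5-C3. C5-C3 at the transition state of the methoxy member, 2.33 Å, is shorter than that bond at the transition state of the trifluoromethyl member, 2.49 Å. Its partner is C6-C4. C6-C4 at the transition state of the methoxy member, 2.80 Å, is longer than that bond at the transition state of the trifluoromethyl member, 2.64 Å.

Now I want to know how far each bond has come. By bond order is meant the Wiberg bond order in the IAO basis, at B3LYP-D3(BJ)/def2-SVP. The mean share of their change in bond order that the two forming bonds have made at the transition state of the methoxy member, 17%, and that at the transition state of the trifluoromethyl member, 13%, are about the same. For the trifluoromethyl member I can place the two bonds against each other: C5-C3 and C6-C4 are about equally far along at the transition state of the trifluoromethyl member. How evenly do they change? The synchronicity at the transition state of the trifluoromethyl member, 0.90, is larger than that at the transition state of the methoxy member, 0.73. Where on the path do these points stand? The transition state is early in both members.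

I finish the step at the closed ring: the reaction energy in electronic energy between the separate, relaxed molecules of the two sides at ωB97M-V/def2-TZVP//B3LYP-D3(BJ)/def2-SVP in the gas phase for the trifluoromethyl member, -90.4 kcal/mol, is higher than that for the methoxy member, -93.3 kcal/mol. Beside that stands a second pair of barriers, where the barrier in electronic energy above the separated molecules at B3LYP-D3(BJ)/def2-SVP in the gas phase for the trifluoromethyl member, -7.6 kcal/mol, is lower than that for the methoxy member, -1.2 kcal/mol.

Does the C5-C3 distance go along with the barrier here?

In this pair the lower barrier in electronic energy above the separated molecules at ωB97M-V/def2-TZVP//B3LYP-D3(BJ)/def2-SVP in the gas phase goes with the longer C5-C3 distance at the transition state.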